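Student: Here is a step I cannot picture: `c1ccc(cc1)-[c:1]1[cH:8][c:7](ccc1Cl)NCc1cncn1CC1CCN(CC)CC1.[CH3:3]>>[C@@H:8]1([CH3:3])[C:7](=CC=C(Cl)[C:1]1c1ccccc1)NCc1cncn1CC1CCN(CC)CC1`. How high is its barrier, and how long is the new bond at the saddle point?

Tutor: The forecaster's first thought on seeing the structures was that the methyl radical would attack C8, the unsubstituted ring carbon between C7 and C1. What happens here is an attack of a small carbon radical on a carbon of a six-membered aromatic ring. The forecaster reasoned that the ring would pay for this attack by giving up its aromatic character. The new carbon-carbon bond should repay that cost, so the step was expected to release energy and the transition state to be early.

The forecaster assumed that plain benzene would be the right comparison for the barrier. The substituents here should lower that barrier somewhat. The spin in the product was thought to spread over C1, C7 and the ring carbon para to C8. The phenyl group on C1 could carry the spin further if it twisted toward coplanarity. The forecaster argued that the amino nitrogen on C7 would stabilise a neighbouring radical centre. Part of this spin stabilisation should be felt at the transition state. The groups on C1 and C7 should work against the attack on C8. The twisted phenyl group should hinder the approaching methyl mildly. The forecaster reasoned that attack perpendicular to the ring would keep this penalty small. Overall the barrier was expected to be a little lower than for benzene. With an early transition state, the forming bond should stay long. Slightly stabilised ring positions were expected to give slightly longer distances.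

Now to the calculation. Barriers count from the separate molecules, in gas-phase electronic energy. Both energies and geometries rest on OrbMol v2, a neural network potential.

For the height of this step, the computation finds a 6.4 kcal/mol barrier. The blind forecast of 7.5 kcal/mol for the barrier lies 1.1 kcal/mol over the calculated value. Between the two sides stands a reaction energy that comes to -20.1 kcal/mol between the separate, relaxed molecules of the two sides. The barrier belongs to a single initial conformer.

Now the geometry around C8. The ring shows C1-C8 of length 1.39 Å in the path's first minimum and a C7-C8 distance of 1.39 Å at the path's reactant end. Next come a C1-C8 distance of 1.42 Å at the saddle and a C7-C8 distance of 1.42 Å at the saddle point. Then the ring shows C1-C8 measuring 1.52 Å at the product end of the path and a C7-C8 distance of 1.50 Å at the path's product end, with the new bond given by a C8-C3 distance of 1.55 Å at the product end of the path.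

And the new bond you asked about? The computed structure shows a C8-C3 distance of 2.20 Å at the saddle. The forecast of 2.32 Å for C8-C3 is 0.12 Å longer than the calculated value. The potential approximates ωB97M-V with def2-TZVPD. A shift fitted to DFT on similar steps raised the energy of the separated reactants by four tenths of a kcal/mol.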